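In `CC[C:2]1=[CH:6][CH2:5][S:8](=O)(=O)[C@@H:3]1C>>CC/[C:2]([CH:6]=[CH2:5])=[CH:3]\C.O=[S:8]=O`, the bonds to be broken are C5-S8 and C3-S8, and the double bonds to be made are C5-C6 and C2-C3. As drawn, from left to right, this step is a cheletropic loss of sulfur dioxide from a 3-sulfolene to a diene. The reactant `CC[C:2]1=[CH:6][CH2:5][S:8](=O)(=O)[C@@H:3]1C` holds a five-membered ring of C2, C6, C5, S8 and C3. S8 is the ring's sulfur; it bears two oxygens, each doubly bonded, and is singly bonded to the two ring carbons C5 and C3. C5 is a methylene carbon with two hydrogens. C3 is a stereocentre that bears one hydrogen and a methyl group. C2 carries an ethyl group and is bonded to C3 in the ring. C6 bears one hydrogen and is bonded to C5. The ring's one carbon-carbon double bond joins C2 and C6, which places it between the two carbons that hold sulfur. S8 leaves with both of its oxygens as `O=S=O`, and the ring opens with that loss. No hydrogen moves, and the ethyl and methyl groups remain on their carbons. New in the open-chain diene `CC/[C:2]([CH:6]=[CH2:5])=[CH:3]\C` is the pair of double bonds, linked through C6-C2, which drops to a single bond. C5 is now a methylene end, and C3 is no longer a stereocentre: it bears its hydrogen and its methyl group on a double bond, with the methyl group drawn cis to the ethyl group on C2. The geometries come from B3LYP-D3(BJ)/def2-SVP; the barriers, electronic energies in the gas phase, count from the reactant at its lowest located minimum. +14.2 kcal/mol: by so much this step's barrier moves from B3LYP-D3(BJ)/def2-SVP, 19.6 kcal/mol, to ωB97M-V/def2-TZVP, 33.8 kcal/mol. Its class, 477 steps computed alike, has a median of +14.2 kcal/mol for that change, with eight of ten from +13.2 kcal/mol to +15.4 kcal/mol: this step lies inside that span. In eight of ten or more of these steps the class's median, added to the barrier at B3LYP-D3(BJ)/def2-SVP, gave the barrier at ωB97M-V/def2-TZVP to within 1.2 kcal/mol: on a next step of the class computed alike allow for that much. Tried on this step: 33.8 kcal/mol expected, 33.8 kcal/mol found at ωB97M-V/def2-TZVP: off by 0.0 kcal/mol, inside the allowance.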